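Groups at the reacting atoms come first, read off the reaction as drawn: `O=[C:2]1[CH2:9][C:8](Cl)=[CH:7][C@H:1](c2ccccc2)[O:3]1>>O=[C:2]=[O:3].Cl[C:8](=[CH2:9])/[CH:7]=[CH:1]/c1ccccc1`. C1 carries a phenyl group and one hydrogen, is bonded to O3 and C7, and is the one stereocentre of the reactant. C8 carries the chlorine and stands in the ring double bond with C7. C7 bears a single hydrogen and no other group. C9 is a methylene group, placed between C8 and the carbonyl carbon C2. C2 holds an exocyclic carbonyl oxygen, and O3 is the ring oxygen of the ester. The reactant is a cyclic ester with a six-membered ring, which runs C2, C9, C8, C7, C1, O3 and back to C2.

The step drawn here, read from left to right, is a retro-hetero-Diels-Alder loss of carbon dioxide from a 3,6-dihydro-2-pyranone to a diene.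

Now the bonds, atom by atom. Two bonds break, C9-C2 and C1-O3, and both are ring bonds, so the ring is cut at two places and two molecules come out of it. No pair of atoms that was apart in the reactant ends up joined. C2 and O3 leave as a unit, with the exocyclic oxygen still on C2, and these three atoms are the carbon dioxide. O3-C2 rises to a double bond. The other four ring carbons stay connected as the chain C9, C8, C7, C1, and that chain is the diene. C9-C8 rises to a double bond. C7-C1 rises to a double bond. C8-C7 drops to a single bond. So the one carbon-carbon double bond of the ring gives way to two, one on either side of it.

The substituents stay where they are. The chlorine remains on C8, now an inner carbon of the diene, right next to the methylene end at C9. The phenyl group remains on C1, the other end of the diene. No hydrogen moves: C9 keeps both of its hydrogens, and C7 and C1 keep theirs. C1 has three neighbours in the product, so the stereocentre is gone, and the new C7-C1 double bond is drawn trans.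

A bond's progress is the share made of its change in Wiberg bond order from end to end of the path; the energies, electronic, in the gas phase, at B3LYP-D3(BJ)/def2-SVP, count from the minimum at the reactant end of the path. 29.6 kcal/mol is the barrier, -5.6 kcal/mol the reaction energy. At the saddle point C9-C2 measures 1.71 Å (bond order 0.69) and C1-O3 measures 2.24 Å (bond order 0.24). 51%: so far, on the mean, the two breaking bonds have come at the saddle point; over 409 steps of the class, computed alike, the median is 53%, and the middle eight tenths run from 50% to 56%: this step lies at the lower edge of that span, within a point of its end. Halved at the median of their reaction energies, -0.4 kcal/mol, these steps show a median of 53% at the saddle points of the half with the lower reaction energies and of 54% in the other half: within a point of each other: in this class the two halves do not part; this step is of the half with the lower reaction energies. Beside two other classes computed alike, from the most downhill on, each with its median reaction energy and the median of how far the bonds have come at its saddle points: a 1,3-dipolar cycloaddition of an azomethine imine to an alkene, 120 steps: -37.5 kcal/mol, 31%; a [2+2] cycloaddition of two ketenes to a cyclobutane-1,3-dione, 68 steps: -27.8 kcal/mol, 39%; this step's class, 409 steps: -0.4 kcal/mol, 53%. In 0 of every 100 steps of this step's class the bond that stands in C9-C2's place is further along at the saddle point than the one in C1-O3's, in 100 the other way round; in 0 the two are level or no call can be made; in this step C1-O3 is the further along. On a next step of this step's class allow for 3 points to either side of the class's median: eight of ten or more of its steps lie within that. B3LYP-D3(BJ)/def2-SVP puts this step's barrier too low: on the same geometries ωB97M-V/def2-TZVP gives 36.9 kcal/mol.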